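`CC(=O)c1ccc([C@@:2]2(C(F)(F)F)[CH2:9][C:6](=O)[O:8]2)cc1`

A four-membered lactone carries the whole of this case, and nearly everything of interest sits on one ring carbon. C2 bears a trifluoromethyl group and a benzene ring with an acetyl group in the para position, and it is also bonded to the ring oxygen O8 and to the methylene carbon C9. C9 links C2 to the carbonyl carbon C6, and C6 is joined back to O8, which closes the ring. C2 holds no hydrogen, while C9 holds two.

The reaction as drawn is `CC(=O)c1ccc([C@@:2]2(C(F)(F)F)[CH2:9][C:6](=O)[O:8]2)cc1>>CC(=O)c1ccc([C:2](C(F)(F)F)=[O:8])cc1.O=[C:6]=[CH2:9]`. On the right stand the ketone `CC(=O)c1ccc(C(=O)C(F)(F)F)cc1` and ketene, `C=C=O`.

The step drawn here, read from left to right, is a [2+2] cycloreversion of a beta-lactone to a ketene and a carbonyl compound.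

Reading the two sides against each other, C9-C2 and O8-C6 break, and these two bonds lie opposite each other in the ring. C9-C6 rises to a double bond, and so does C2-O8. C2 leaves with O8 in the ketone, and C6 leaves with C9 in ketene.

From the structures alone, one would expect both ring bonds to be lost in a single passage over one transition state, with no intermediate plateau. The sharper question for the forecaster was which bond would lead. Breaking C9-C2 should put enolate-like negative charge on C9 beside the carbonyl at C6. C2 would then be electron-poor and should lean on the lone pairs of O8 and on the aryl ring. The forecaster thought the trifluoromethyl and para acetyl groups would weaken that support. It judged the oxygen lone pair the main help all the same. Breaking O8-C6 would instead create an acylium-like centre at C6 and an alkoxide on O8 flanked by the trifluoromethyl group. The forecaster judged that pairing far less attractive. It concluded that C9-C2 would stretch ahead of O8-C6, with the acyl-oxygen bond following.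

The forecaster reasoned that the step would cost energy overall, since a fully bonded ring would be traded for ketene and a ketone destabilized by its trifluoromethyl group. It inferred that the transition state should sit late on the path with both ring bonds elongated. The forecaster reasoned that this kind of cycloreversion would demand much bond stretching before the new pi systems paid back. It guessed the height of the barrier from that demand.

Two conventions apply from here on. Barriers are counted from the minimum at the reactant end of the path; unless something else is named they are given in electronic energy, in the gas phase, at B3LYP-D3(BJ)/def2-SVP. By bond order is meant the Wiberg bond order in the IAO basis.

The two ring bonds C9-C2 and O8-C6 are what there is to look at along the path, and their lengths and bond orders are worth keeping in mind for the comparison further on. 1% into the stretch of the path in which the bonds change, the electronic energy at B3LYP-D3(BJ)/def2-SVP in the gas phase stands at 15.9 kcal/mol above the minimum at the reactant end of the path; C9-C2 is 1.58 Å long (bond order 0.93), O8-C6 is 1.41 Å long (0.95).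

How high is the summit of this path? The calculation gives a barrier of 53.0 kcal/mol in electronic energy above the minimum at the reactant end of the path at B3LYP-D3(BJ)/def2-SVP in the gas phase. Beside it stands a barrier of 58.5 kcal/mol in electronic energy above the minimum at the reactant end of the path at ωB97M-V/def2-TZVP//B3LYP-D3(BJ)/def2-SVP in the gas phase. The blind forecast of 50.0 kcal/mol for the barrier in electronic energy above the minimum at the reactant end of the path at B3LYP-D3(BJ)/def2-SVP in the gas phase was 3.0 kcal/mol too low.

Where does that summit stand on the path? The transition state lies at 61% of the stretch of the path in which the bonds change. Regarding its position, the blind forecast that the transition state would be late holds: judged by how far the bond changes have come, the transition state is late.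

Do the two ring bonds change together or one after the other? C9-C2 reaches half of its change at 52% of the stretch of the path in which the bonds change; O8-C6 reaches half of its change at 54% of that stretch. C9-C2 and O8-C6 are about equally far along at the transition state. As for the sequence, the blind forecast that C9-C2 would change before O8-C6 along the path stays open: the calculation does not settle it. The forecast that the path would run in one stage holds: the path has a single stage.

The next place to look is the same pair of ring bonds, on the far side of the transition state. 96% into the stretch of the path in which the bonds change, the electronic energy at B3LYP-D3(BJ)/def2-SVP in the gas phase stands at 39.4 kcal/mol above the minimum at the reactant end of the path; C9-C2 is 2.52 Å long (bond order 0.07), O8-C6 is 2.28 Å long (0.06). At 96% of that stretch the path is not yet at its end: the energy there lies 14.0 kcal/mol above the minimum at the product end of the path. The step has a reaction energy of 25.4 kcal/mol in electronic energy between the minima at the two ends of the path at B3LYP-D3(BJ)/def2-SVP in the gas phase.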